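What sits on the reacting atoms? Take the step as drawn: `COC(=O)c1ccc([CH:2]=[N+:7]([O-])[O-])cc1.[CH2:6]=[O:8]>>COC(=O)c1ccc([C@H:2]([N+:7](=O)[O-])[CH2:6][O-:8])cc1`. C2 carries one hydrogen, a benzene ring and a double bond to N7, and the same ring bears an ester group para to C2. N7 carries two oxygens. C6 carries two hydrogens and a double bond to O8, and nothing else. As drawn, from left to right, this step is an addition of a nitronate to an aldehyde, the carbon-carbon step of the Henry reaction. Partner A is `COC(=O)c1ccc([CH:2]=[N+:7]([O-])[O-])cc1`, which bears C2 and N7, and partner B is `[CH2:6]=[O:8]`, which bears C6 and O8.

Which bonds have to change? C2-C6 forms. The C2-N7 double bond drops to a single bond, the C6-O8 double bond drops to a single bond, and one of the single bonds from N7 to oxygen rises to a double bond. In the product O8 bears a negative charge.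

What would the structures alone lead one to expect, before any number is known? The forecaster reasoned that the ester group would stabilise the nucleophile and would raise the barrier somewhat. The forecaster thought that formaldehyde would be a highly reactive electrophile and that the addition should still be easy. The forecaster argued that the polar medium should stabilise the charge developing on O8 and keep the barrier moderate. The forecaster reasoned that a reactive aldehyde and a step running downhill should give an early transition state with the new bond still long.

Those are claims, and each needs a test. How long is the new bond at the saddle point? The optimised structure has C2-C6 at 1.90 Å at the transition state, and next comes C2-C6 at 1.62 Å at the product end of the path. On that distance, the blind forecast of 2.15 Å for C2-C6 at the transition state came out 0.25 Å too long.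

A length alone leaves open what the bonds have done, so bond orders are needed. By bond order is meant the Wiberg bond order in the IAO basis, by charge the IAO charge, at B3LYP-D3(BJ)/ma-def2-SVP (with p functions on hydrogen). How far has each bond travelled? The calculation shows C2-C6 with a bond order of 0.53 at the transition state, C2-N7 with a bond order of 1.07 and C6-O8 with a bond order of 1.44. C2-C6 has covered 61% of the way to its product bond order, and the saddle point is late.

Which partner actually supplies the electrons? Partner A has given up 0.49 e of charge at the transition state, and partner B has taken up 0.49 e of charge at the transition state. And what do the frontier orbitals say on the same question? The gap from the HOMO of partner B to the LUMO of partner A at B3LYP-D3(BJ)/ma-def2-SVP (with p functions on hydrogen), 5.9 eV, is larger than the gap from the HOMO of partner A to the LUMO of partner B at B3LYP-D3(BJ)/ma-def2-SVP (with p functions on hydrogen), 3.6 eV.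

Energies come next, and their terms have to be fixed beforehand: barriers are counted from the complex of the two partners; unless something else is named they are given in free energy (harmonic, 1 M), in a conductor-like polarizable continuum model of dimethyl sulfoxide, at ωB97M-V/def2-TZVP//B3LYP-D3(BJ)/ma-def2-SVP (with p functions on hydrogen); the geometries were optimised in that medium too. What does it cost to bend each partner into shape? The electronic distortion energy of partner A at B3LYP-D3(BJ)/ma-def2-SVP (with p functions on hydrogen) in a conductor-like polarizable continuum model of dimethyl sulfoxide, 8.8 kcal/mol, is smaller than that of partner B, 13.1 kcal/mol. What pays for that bending? The 8.8 kcal/mol of electronic energy to distort partner A, the 13.1 kcal/mol of electronic energy to distort partner B and the electronic interaction energy of -19.5 kcal/mol between them add up to the barrier of 2.4 kcal/mol in electronic energy above the separated molecules at B3LYP-D3(BJ)/ma-def2-SVP (with p functions on hydrogen) in a conductor-like polarizable continuum model of dimethyl sulfoxide.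

How high, then, is the barrier that matters for the step? The calculation gives a barrier in free energy (harmonic, 1 M) above the complex of the two partners at ωB97M-V/def2-TZVP//B3LYP-D3(BJ)/ma-def2-SVP (with p functions on hydrogen) in a conductor-like polarizable continuum model of dimethyl sulfoxide that comes to 10.3 kcal/mol. The blind forecast of 10.5 kcal/mol for the barrier in free energy (harmonic, 1 M) above the complex of the two partners at ωB97M-V/def2-TZVP//B3LYP-D3(BJ)/ma-def2-SVP (with p functions on hydrogen) in a conductor-like polarizable continuum model of dimethyl sulfoxide came out 0.2 kcal/mol too high, which counts as a hit.

One question remains: where does the step end? The path closes with a 6.9 kcal/mol reaction energy in free energy (harmonic, 1 M) between the minima at the two ends of the path at ωB97M-V/def2-TZVP//B3LYP-D3(BJ)/ma-def2-SVP (with p functions on hydrogen) in a conductor-like polarizable continuum model of dimethyl sulfoxide.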